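`c1cc(/[CH:5]=[CH:1]/[CH2:7][SiH3:8])co1>>c1cc([C@@H:5]([SiH3:8])[CH:1]=[CH2:7])co1`

`FC(F)(F)c1ccc(/[CH:5]=[CH:1]/[CH2:7][SiH3:8])cc1>>FC(F)(F)c1ccc([C@@H:5]([CH:1]=[CH2:7])[SiH3:8])cc1`

As drawn, from left to right, either reaction is a 1,3-silyl shift of an allylsilane.

One swap separates the two drawings: the group on C5. The 3-furyl member has a ring of five atoms, four carbons and one oxygen, attached through the carbon next but one to the oxygen. The 4-(trifluoromethyl)phenyl member has a benzene ring of six carbons, with the trifluoromethyl group on the ring carbon opposite the attachment point. Everything else is shared, so one description covers both. Each reactant is an allylsilane: Si8 sits on the methylene carbon C7, C7 is bonded to C1, and C1 is double-bonded to C5, with C7 and the ring trans across that double bond. Worth remembering: the changed group stands directly on a reacting atom, C5. Now the bonds. Si8-C5 forms and Si8-C7 breaks. C1-C5 drops to a single bond and C7-C1 rises to a double bond. Each product is again an allylsilane, with the silyl group at the other end of the three-carbon unit: C5 now holds Si8, one hydrogen, its ring and C1, which makes it a stereocentre as drawn, and C7 is a terminal methylene.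

At 1.0 kcal/mol or less a gap counts as too close to call; one set of geometries, from the gas phase, serves both media; the barriers are told in electronic energy, all of them at B3LYP-D3(BJ)/def2-SVP; a barrier means, for both members, the height above the reactant at its lowest located minimum.

The 3-furyl member's barrier stands at 50.1 kcal/mol and the 4-(trifluoromethyl)phenyl member's at 47.5 kcal/mol in the gas phase: the 4-(trifluoromethyl)phenyl member has the lower one, by 2.6 kcal/mol.

In a conductor-like polarizable continuum model of acetonitrile the barrier is 49.3 kcal/mol for the 3-furyl member and 46.4 kcal/mol for the 4-(trifluoromethyl)phenyl member: the two lie 2.9 kcal/mol apart, and the 4-(trifluoromethyl)phenyl member has the lower barrier.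

Between the gas phase and the conductor-like model of acetonitrile the two barriers move by -0.8 kcal/mol (the 3-furyl member) and -1.1 kcal/mol (the 4-(trifluoromethyl)phenyl member); taken as the 4-(trifluoromethyl)phenyl member's barrier less the 3-furyl member's, the gap is -2.6 kcal/mol in the gas phase and -2.9 kcal/mol in the conductor-like model of acetonitrile, a move of 0.3 kcal/mol.

Across 245 counted pairs of 186 reactions in this class, the median size of a barrier's move is 1.1 kcal/mol, that of a gap's move 0.3 kcal/mol; 0.9 kcal/mol or less holds for eight of ten gaps; among the 158 pairs with a called gap in the gas phase the order is the same in the conductor-like model of acetonitrile for 152, the other way round for none and too close to call for 6; this pair is among those counted.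

Turning to a further pair of the class, the gap in the gas phase stands for the gap in the conductor-like model of acetonitrile, give or take 0.9 kcal/mol in eight cases of ten; the barriers themselves move at least twice as far: 1.1 kcal/mol in the median against 0.3 kcal/mol; these numbers leave aside how near the continuum model comes to the truth.

This pair's own move of the gap, 0.3 kcal/mol, lies within the 0.9 kcal/mol of eight in ten; the 4-(trifluoromethyl)phenyl member has the lower barrier in the gas phase and in the conductor-like model of acetonitrile alike: the order holds.

How often such an estimate holds was counted on some computed cases of the class; for further cases it may hold less often.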